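When I pick up a drawing like `CC(=O)/[CH:5]=[N+:8](/C)[O-:4].C[C:3](C1CC1)=[CH2:7]>>CC(=O)[C@H:5]1[N:8](C)[O:4][C@:3](C)(C2CC2)[CH2:7]1`, I look at the groups on the reacting atoms before anything else. On the left, C5 carries an acetyl group and a hydrogen and is double-bonded to N8. N8 carries a methyl group and the positive charge, and O4, attached to N8, carries the negative charge. In the alkene, C3 carries a methyl group and a cyclopropyl ring, while C7 is a plain methylene end. The step drawn here, read from left to right, is a 1,3-dipolar cycloaddition of a nitrone to an alkene. Two bonds form, C5-C7 and O4-C3, and a five-membered ring of C5, N8, O4, C3 and C7 closes. C5-N8 drops to a single bond, and so does C7-C3. The acetyl group stays on C5 in the product, and the methyl group and the cyclopropyl ring both stay on C3.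

In the calculation, the saddle point is exo, with the acetyl carbonyl group s-trans to the C5-N8 double bond, and the reacting atoms there form a ring of five atoms. That saddle point and the minima on both sides were optimised at B3LYP-D3(BJ)/def2-SVP, and each further level here is a single point on those geometries. How high is the pass, and how much energy separates the two sides? What happens to those two numbers when another level is applied to the same structures?

Unless something else is named, barriers are counted from the separated molecules and given in electronic energy, in the gas phase, at B3LYP-D3(BJ)/def2-SVP. The calculation gives a barrier that comes to 7.6 kcal/mol above the separated molecules, in electronic energy at B3LYP-D3(BJ)/def2-SVP in the gas phase. For the two ends of the step, it has a reaction energy of -28.6 kcal/mol between the separate, relaxed molecules of the two sides, in electronic energy at B3LYP-D3(BJ)/def2-SVP in the gas phase.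

I would try the basis set next. B3LYP-D3(BJ)/def2-TZVP keeps the functional and swaps the basis set. What does that one swap do to the barrier? This single point yields a barrier that comes to 12.7 kcal/mol above the separated molecules, in electronic energy at B3LYP-D3(BJ)/def2-TZVP//B3LYP-D3(BJ)/def2-SVP in the gas phase. In electronic energy in the gas phase, the change from B3LYP-D3(BJ)/def2-SVP to B3LYP-D3(BJ)/def2-TZVP//B3LYP-D3(BJ)/def2-SVP raises the barrier, counted from the separated molecules, by 5.1 kcal/mol. Its figure for the two sides is a reaction energy of -21.2 kcal/mol between the separate, relaxed molecules of the two sides, in electronic energy at B3LYP-D3(BJ)/def2-TZVP//B3LYP-D3(BJ)/def2-SVP in the gas phase.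

The basis set now stays put for two levels while the functional is exchanged. The first of them is PBE0-D3(BJ)/def2-TZVP. Here we have a barrier that comes to 11.0 kcal/mol above the separated molecules, in electronic energy at PBE0-D3(BJ)/def2-TZVP//B3LYP-D3(BJ)/def2-SVP in the gas phase. In electronic energy in the gas phase, the change from B3LYP-D3(BJ)/def2-SVP to PBE0-D3(BJ)/def2-TZVP//B3LYP-D3(BJ)/def2-SVP raises the barrier, counted from the separated molecules, by 3.4 kcal/mol. Between the two sides stands a reaction energy of -30.3 kcal/mol between the separate, relaxed molecules of the two sides, in electronic energy at PBE0-D3(BJ)/def2-TZVP//B3LYP-D3(BJ)/def2-SVP in the gas phase.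

The second is ωB97M-V/def2-TZVP. This single point comes out with a barrier that comes to 12.0 kcal/mol above the separated molecules, in electronic energy at ωB97M-V/def2-TZVP//B3LYP-D3(BJ)/def2-SVP in the gas phase. In electronic energy in the gas phase, the change from B3LYP-D3(BJ)/def2-SVP to ωB97M-V/def2-TZVP//B3LYP-D3(BJ)/def2-SVP raises the barrier, counted from the separated molecules, by 4.4 kcal/mol. The two sides are separated by a reaction energy of -34.7 kcal/mol between the separate, relaxed molecules of the two sides, in electronic energy at ωB97M-V/def2-TZVP//B3LYP-D3(BJ)/def2-SVP in the gas phase.

The last step exchanges functional and basis set at once. On the same structures this single point yields a barrier that comes to 9.0 kcal/mol above the separated molecules, in electronic energy at M06-2X/6-31G(d)//B3LYP-D3(BJ)/def2-SVP in the gas phase. For the two sides it has a reaction energy of -39.7 kcal/mol between the separate, relaxed molecules of the two sides, in electronic energy at M06-2X/6-31G(d)//B3LYP-D3(BJ)/def2-SVP in the gas phase. In electronic energy in the gas phase, the change from B3LYP-D3(BJ)/def2-SVP to M06-2X/6-31G(d)//B3LYP-D3(BJ)/def2-SVP raises the barrier, counted from the separated molecules, by 1.4 kcal/mol.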